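Two bonds carry the step in `c1ccc([C:4]([CH2:3][O:8][CH:9]=[CH2:1])=[CH2:6])nc1`. C1-C6 forms between the two methylene ends of the chain, and O8-C3 breaks on the other side. Around them the drawn bonds move over by one place: C9-O8 rises to a double bond and C3-C4 rises to a double bond, while C1-C9 drops to a single bond and C4-C6 drops to a single bond. What comes out is the aldehyde `c1ccc([C:4](=[CH2:3])[CH2:6][CH2:1][CH:9]=[O:8])nc1`, with the pyridyl ring still on C4.

What shape do the reacting atoms take on the way? In the optimised saddle point they form a ring of six atoms, a chair.

How high is that saddle point, and is there just one figure for its height? A convention has to be fixed before any value is quoted: barriers are counted from the reactant at its lowest located minimum; unless something else is named they are given in electronic energy, in the gas phase, at ωB97M-V/def2-TZVP//B3LYP-D3(BJ)/def2-SVP. Under that convention the climb comes out as a 31.3 kcal/mol barrier in electronic energy above the reactant at its lowest located minimum at ωB97M-V/def2-TZVP//B3LYP-D3(BJ)/def2-SVP in the gas phase.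

What does the vibrational ground state do to this figure? The frequencies answer: going from electronic energy to electronic energy with zero-point energy at B3LYP-D3(BJ)/def2-SVP in the gas phase lowers the barrier, counted from the reactant at its lowest located minimum, by 1.3 kcal/mol. The saddle point then stands at a 30.0 kcal/mol barrier in electronic energy with zero-point energy above the reactant at its lowest located minimum at ωB97M-V/def2-TZVP//B3LYP-D3(BJ)/def2-SVP in the gas phase.

What comes with the thermal terms? Here going from electronic energy to enthalpy at B3LYP-D3(BJ)/def2-SVP in the gas phase lowers the barrier, counted from the reactant at its lowest located minimum, by 1.7 kcal/mol. The same geometry is now quoted with a 29.6 kcal/mol barrier in enthalpy above the reactant at its lowest located minimum at ωB97M-V/def2-TZVP//B3LYP-D3(BJ)/def2-SVP in the gas phase.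

The quantity that enters a rate expression is yet another one. The free energy of activation is the difference in free energy between the saddle point and the reactant, that is, the enthalpy difference with the entropy term at the chosen temperature taken off.

Does the handling of the softest vibrations matter for this quantity? With them damped, the calculation finds a 30.8 kcal/mol barrier in free energy (low modes after Grimme, 1 atm) above the reactant at its lowest located minimum at ωB97M-V/def2-TZVP//B3LYP-D3(BJ)/def2-SVP in the gas phase. Seen from the starting figure, going from electronic energy to free energy (low modes after Grimme, 1 atm) at B3LYP-D3(BJ)/def2-SVP in the gas phase moves the barrier, counted from the reactant at its lowest located minimum, by 0.5 kcal/mol, which counts as about the same.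

Does the standard state matter in a step where one molecule turns into one molecule? At the other standard state the computed value is a 30.8 kcal/mol barrier in free energy (low modes after Grimme, 1 M) above the reactant at its lowest located minimum at ωB97M-V/def2-TZVP//B3LYP-D3(BJ)/def2-SVP in the gas phase.

What remains is the plain harmonic treatment, for which going from electronic energy to free energy (harmonic, 1 atm) at B3LYP-D3(BJ)/def2-SVP in the gas phase moves the barrier, counted from the reactant at its lowest located minimum, by 0.1 kcal/mol, which counts as about the same. Quoted in this last way, the chair saddle point has a 31.2 kcal/mol barrier in free energy (harmonic, 1 atm) above the reactant at its lowest located minimum at ωB97M-V/def2-TZVP//B3LYP-D3(BJ)/def2-SVP in the gas phase.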